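Two molecules meet at this fork: acetic acid, `C[C:4](=[O:9])[OH:2]`, and an ethynyl hydroperoxide, `C#[C:1][O:5]O`. In the acid the carbon C4 bears a methyl group, a hydroxyl oxygen (O2) and a doubly bonded oxygen (O9). In the hydroperoxide the alkyne carbon C1 is bonded to O5, and O5 carries the terminal hydroxyl group of the peroxide unit. Both channels share two changes: C4-O5 forms and O5-C1 breaks, so the hydroperoxy group is handed over to the acid carbon. The fork lies in the oxygen of the acid that becomes bonded to C1. Channel 2, written `C[C:4](O)=[O:9].C#[C:1][O:5]O>>C#[C:1][O:9][C@@:4](C)(O)[O:5]O`, uses the carbonyl oxygen: O9-C1 forms, C4-O9 drops to a single bond, and the product is one molecule, `C#[C:1][O:9][C@@:4](C)(O)[O:5]O`, in which C4 carries four single bonds. Channel 1, written `C[C:4](=O)[OH:2].C#[C:1][O:5]O>>C[C:4](=O)[O:5]O.C#[C:1][OH:2]`, uses the hydroxyl oxygen: O2-C1 forms and C4-O2 breaks, which gives two molecules, `CC(=O)OO` and `C#CO`. In each channel the reacting atoms form a ring of four atoms at the transition state.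

From the structures alone, the forecaster reasoned that channel 1 would have to give up two carbon-oxygen sigma bonds within the small ring. It thought that such an exchange should be costly, with poor overlap expected at the acid carbon. The forecaster judged that the products of channel 1 would lie close in energy to the reactants and would lend the saddle point hardly any help. For channel 2 the forecaster argued that only the pi part of the carbonyl group would be sacrificed at the acid carbon, and that this should be cheaper than giving up a sigma bond. It also thought that the carbonyl oxygen would be the better nucleophile of the two oxygens. The forecaster expected that the tetrahedral product would be less stable than a carbonyl compound, and that this would push its barrier up somewhat. The forecaster expected that channel 2 would have the lower barrier.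

For all energies, barriers are counted from the separate reactants, each as the data set optimised it on its own; unless something else is named they are given in electronic energy, in the gas phase, at B3LYP-D3/TZVP. The energies are the RGD1 data set's own, at B3LYP-D3/TZVP; the set assigned each saddle point to its reaction with a trained classifier and reports no path followed from any of them at a DFT level; bond orders and charges are ours, at B3LYP-D3(BJ)/def2-SVP on the data set's geometries. On the ranking of the two barriers: the blind forecast that channel 2 would have the lower barrier holds: the barrier in electronic energy at B3LYP-D3/TZVP in the gas phase (above the separate reactants, each as the data set optimised it on its own) on channel 1, 60.5 kcal/mol, is higher than that on channel 2, 50.7 kcal/mol. Among the computed channels, channel 2 has the lower barrier of the two channels told here, and the barrier in electronic energy at B3LYP-D3/TZVP in the gas phase (above the separate reactants, each as the data set optimised it on its own) of channel 2 lies 9.8 kcal/mol below that of channel 1. As to the size of that gap, the blind forecast of 8.0 kcal/mol for the gap by which channel 2 would lie below the other, both barriers taken in electronic energy at B3LYP-D3/TZVP in the gas phase (above the separate reactants, each as the data set optimised it on its own), came out 1.8 kcal/mol too small, which counts as a hit. The two product sides are also set side by side: the reaction energy in electronic energy at B3LYP-D3/TZVP in the gas phase (between the molecules of the two sides, each as the data set optimised it on its own) on channel 1, -6.8 kcal/mol, is lower than that on channel 2, -3.7 kcal/mol. At this level the products of channel 1 lie lower than the forecaster expected when it put them close in energy to the reactants.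

What sets the two saddle points apart? For what follows, bond orders are Wiberg bond orders in the IAO basis and charges are IAO charges, at B3LYP-D3(BJ)/def2-SVP on the data set's geometries. In the computed structures the transition state is central in both channels. Channel 2 comes under the lens: O9-C1 has made 71% of its change in bond order at the transition state of channel 2, while C4-O5 has made 41% of its change in bond order and O5-C1 has made 37% of its change in bond order. Within that ring, at the transition state of channel 2, O9-C1 is further along than C4-O5, and C4-O5 and O5-C1 are about equally far along at the transition state of channel 2. Turning to channel 1: O2-C1 has made 70% of its change in bond order at the transition state of channel 1, C4-O2 has made 67% of its change in bond order, and O5-C1 has made 31% of its change in bond order. For the pair of bonds at the hydroxyl oxygen, O2-C1 and C4-O2 are about equally far along at the transition state of channel 1. For the two bonds at the acid carbon, at the transition state of channel 1, C4-O2 is further along than C4-O5. The charges on the shared atoms can be compared channel by channel: the charge on C4 at the transition state of channel 1, 0.54 e, is more negative than that at the transition state of channel 2, 0.59 e, and the charge on C1 at the transition state of channel 1, 0.19 e, and that at the transition state of channel 2, 0.20 e, are about the same. At the peroxide oxygen, the charge on O5 at the transition state of channel 2, -0.16 e, is more positive than that at the transition state of channel 1, -0.19 e. The bond common to both channels that joins the hydroperoxy group to the acid comes next: the share of its change in bond order that C4-O5 has made at the transition state of channel 2, 41%, is larger than that at the transition state of channel 1, 19%. Does the share made by this bond go along with the barrier here? In this pair the lower barrier in electronic energy at B3LYP-D3/TZVP in the gas phase goes with the larger share of its change in bond order that C4-O5 has made at the transition state.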